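Which bonds does the step `[cH:4]1[cH:5][cH:2][n:11][n:8][cH:7]1.C/[CH:6]=[CH:3]/[N+](=O)[O-]>>C[C@H:6]1[C@@H:2]2[CH:5]=[CH:4][C@@H:7]([N:8]=[N:11]2)[C@@H:3]1[N+](=O)[O-]` make and break, and what is each molecule on its two sides?

The step drawn here, read from left to right, is a Diels-Alder reaction of an azine with an alkene.

Two bonds form, C2-C6 and C7-C3, and no pair of bonded atoms is parted. The azine is pyridazine, a six-membered ring of C4, C5, C2, N11, N8 and C7 with its two nitrogens adjacent. The alkene carries a methyl group on C6 and a nitro group on C3, drawn trans across C6-C3. C6-C3 drops to a single bond. In the ring, C2-N11, N8-C7, C5-C2 and C4-C7 each drop to a single bond, while N11-N8 and C4-C5 each rise to a double bond. The product is one bicyclic molecule with C2 and C7 as bridgeheads and three two-atom bridges between them: C5 and C4, N11 and N8, C6 and C3. In the product, the neighbours of C2 are N11, C5, C6 and a hydrogen, and those of C7 are N8, C4, C3 and a hydrogen. C6 is bonded to C2, C3, the methyl group and a hydrogen, and C3 to C7, C6, the nitro group and a hydrogen.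

One set of geometries, optimised at B3LYP-D3(BJ)/def2-SVP, serves both levels; reaction energies are differences between the separate, relaxed molecules of the two sides; electronic energies in the gas phase are used throughout. At B3LYP/def2-SVP this step's reaction energy is 2.3 kcal/mol; at B3LYP-D3(BJ)/def2-SVP it is -7.4 kcal/mol, a shift of -9.7 kcal/mol; the two levels give the reaction energy opposite signs. Within the class, over 586 counted steps, the median shift is -10.4 kcal/mol, with eight of ten between -12.3 kcal/mol and -8.6 kcal/mol; among those counted, this step lies inside that span. As to a further step of the class, the estimate of the reaction energy at B3LYP-D3(BJ)/def2-SVP is the value at B3LYP/def2-SVP less 10.4 kcal/mol; 1.9 kcal/mol is the margin (how far that span reaches from its median); what the margin covers is the shift's spread among the counted steps, not the error of either level. For this step the rule yields 2.3 kcal/mol less 10.4 kcal/mol, that is -8.1 kcal/mol; the value computed at B3LYP-D3(BJ)/def2-SVP is -7.4 kcal/mol, 0.7 kcal/mol away, inside the margin.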